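The diene `N#C[C:4]1=[CH:5][CH:2]=[CH:9]C1` is a five-membered ring. Its two termini are C4, which carries the cyano group, and C9, which carries a hydrogen; a methylene group links them, and C5 and C2 are the diene's two inner carbons. The partner `CC[CH:7]=[S:3]` has a carbon-sulfur double bond between C7 and S3, with an ethyl group and a hydrogen on C7.

One way of joining the two molecules is drawn as `N#C[C:4]1=[CH:5][CH:2]=[CH:9]C1.CC[CH:7]=[S:3]>>CC[C@@H:7]1[C@:4]2(C#N)C[C@@H:9]([CH:2]=[CH:5]2)[S:3]1`. Here C4-C7 forms and C9-S3 forms. C7-S3 drops to a single bond, C4-C5 and C2-C9 each drop to a single bond, and C5-C2 rises to a double bond. The reverse pairing is open as well: C9-C7 forms and C4-S3 forms, and S3 ends up on the carbon that bears the cyano group. Each pairing comes in an exo and an endo form, named by the ethyl group, and the reacting atoms form a ring of six atoms at each transition state. The exo sulfur at less-substituted end path leads to `CC[C@H]1S[C@@H]2C=C[C@@]1(C#N)C2`, the exo sulfur at more-substituted end path to `CC[C@H]1S[C@]2(C#N)C=C[C@H]1C2`, the endo sulfur at more-substituted end path to `CC[C@H]1S[C@@]2(C#N)C=C[C@@H]1C2` and the endo sulfur at less-substituted end path to `CC[C@H]1S[C@H]2C=C[C@]1(C#N)C2`. All four start from the same two molecules.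

The bond orders are of Wiberg's kind, in the IAO basis, at B3LYP-D3(BJ)/def2-SVP. How long are the two new bonds at each transition state, and how far has each come? How high is each barrier, and which pairing and which of exo and endo goes with which height? Do the reaction energies go along?

The search starts at the saddle point of the path drawn above, with C4-C7 at 2.29 Å and C9-S3 at 2.43 Å at the transition state of the exo sulfur at less-substituted end path. C4-C7 has covered 36% of the way to its product bond order, and C9-S3 has covered 40% of the way to its product bond order. Read as a pair, C9-S3 and C4-C7 are about equally far along at the transition state of the exo sulfur at less-substituted end path. The reverse pairing in its exo form has C9-C7 at 2.17 Å and C4-S3 at 2.60 Å at the transition state of the exo sulfur at more-substituted end path. In this structure, C9-C7 has covered 40% of the way to its product bond order, and C4-S3 has covered 30% of the way to its product bond order. Its endo form has C9-C7 at 2.17 Å and C4-S3 at 2.59 Å at the transition state of the endo sulfur at more-substituted end path. Here C9-C7 has covered 40% of the way to its product bond order, and C4-S3 has covered 30% of the way to its product bond order. The endo form of the pairing drawn above has C4-C7 at 2.29 Å and C9-S3 at 2.42 Å at the transition state of the endo sulfur at less-substituted end path. In this last structure, C4-C7 has covered 35% of the way to its product bond order, and C9-S3 has covered 40% of the way to its product bond order. The transition state is early in all four paths.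

What does it take to reach these structures? The setting, unless another is named: electronic energy, ωB97M-V/def2-TZVP//B3LYP-D3(BJ)/def2-SVP, the gas phase, with a barrier measured from the separated molecules. The path drawn above comes to a barrier on the exo sulfur at less-substituted end path of 7.7 kcal/mol in electronic energy above the separated molecules at ωB97M-V/def2-TZVP//B3LYP-D3(BJ)/def2-SVP in the gas phase. The calculation then arrives at a barrier on the exo sulfur at more-substituted end path of 9.7 kcal/mol in electronic energy above the separated molecules at ωB97M-V/def2-TZVP//B3LYP-D3(BJ)/def2-SVP in the gas phase. Next comes a barrier on the endo sulfur at more-substituted end path of 8.7 kcal/mol in electronic energy above the separated molecules at ωB97M-V/def2-TZVP//B3LYP-D3(BJ)/def2-SVP in the gas phase. The remaining path has a barrier on the endo sulfur at less-substituted end path of 6.0 kcal/mol in electronic energy above the separated molecules at ωB97M-V/def2-TZVP//B3LYP-D3(BJ)/def2-SVP in the gas phase.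

Within the reverse pairing, the barrier in electronic energy above the separated molecules at ωB97M-V/def2-TZVP//B3LYP-D3(BJ)/def2-SVP in the gas phase on the exo sulfur at more-substituted end path, 9.7 kcal/mol, and that on the endo sulfur at more-substituted end path, 8.7 kcal/mol, are about the same. Across the two exo forms, the barrier in electronic energy above the separated molecules at ωB97M-V/def2-TZVP//B3LYP-D3(BJ)/def2-SVP in the gas phase on the exo sulfur at more-substituted end path, 9.7 kcal/mol, is higher than that on the exo sulfur at less-substituted end path, 7.7 kcal/mol. Within the pairing drawn above, from the endo sulfur at less-substituted end path to the exo sulfur at less-substituted end path the barrier in electronic energy above the separated molecules at ωB97M-V/def2-TZVP//B3LYP-D3(BJ)/def2-SVP in the gas phase goes up by 1.7 kcal/mol, from 6.0 kcal/mol to 7.7 kcal/mol. Of the two forms of that pairing, the endo sulfur at less-substituted end path is favoured over the exo sulfur at less-substituted end path, of the paths computed. The lowest barrier in electronic energy above the separated molecules at ωB97M-V/def2-TZVP//B3LYP-D3(BJ)/def2-SVP in the gas phase in the series is 6.0 kcal/mol, on the endo sulfur at less-substituted end path. The spread over the set comes to a range of 3.7 kcal/mol between the lowest and the highest value of the barrier in electronic energy above the separated molecules at ωB97M-V/def2-TZVP//B3LYP-D3(BJ)/def2-SVP in the gas phase in the series.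

Turning to the four products, in rising order of the reaction energy in electronic energy between the separate, relaxed molecules of the two sides at ωB97M-V/def2-TZVP//B3LYP-D3(BJ)/def2-SVP in the gas phase: the endo sulfur at less-substituted end path, -30.3 kcal/mol, and the exo sulfur at less-substituted end path, -29.7 kcal/mol, about the same; the endo sulfur at more-substituted end path, -28.0 kcal/mol, and the exo sulfur at more-substituted end path, -27.8 kcal/mol, about the same. Does the reaction energy go along with the barrier here? Among the four paths, in every pair that differs in both, the lower barrier in electronic energy above the separated molecules at ωB97M-V/def2-TZVP//B3LYP-D3(BJ)/def2-SVP in the gas phase goes with the lower reaction energy between the separate, relaxed molecules of the two sides; in one further pair the barrier differs though the reaction energy does not.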